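Student: How does the ring of this amino-substituted triazole come open, and how high is the climb?

Start with what the drawing shows. The reactant `C[c:2]1[n:6][cH:9][n:5](N)[n:3]1` is a five-membered ring made of two carbons and three nitrogens. C2 carries a methyl group and sits between N6 and N3. N5 carries an exocyclic amino group and sits between N3 and C9. C9 bears only a hydrogen and is bonded to N6 and N5. The product `C[C:2](=[N+:6]=[CH-:9])/[N:3]=[N:5]/N` is an open chain with the same atoms in the same sequence. One bond breaks, N5-C9, and no bond forms in return. In the chain C9 is drawn with a negative formal charge and N6 with a positive one, and N5-N3 rises to a double bond that still holds the amino group at one end.

What would one say from these drawings alone? A forecaster who saw only the structures reasoned that opening the ring would cost the closed ring all of its special stability. It also reasoned that the dipolar open chain would be much less stable than the ring. The step should therefore run strongly against the energy, and the forecaster expected the highest point to lie close to the product side. The forecaster thought the amino and methyl groups would help only slightly. With a single bond being cut and no intermediate in view, the forecaster expected one continuous ascent. The forecaster guessed a barrier on that reasoning.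

Now follow the path itself. Two conventions come at the outset: what follows is electronic energy at B3LYP-D3(BJ)/def2-SVP in the gas phase wherever nothing else is named, with each barrier counted from the minimum at the reactant end of the path, and bond orders are Wiberg bond orders in the IAO basis and charges are IAO charges.

The thing to watch is the gap between the amino-bearing nitrogen and the carbon that carries the hydrogen. In the calculation, 26% into the stretch of the path in which the bonds change, the electronic energy at B3LYP-D3(BJ)/def2-SVP in the gas phase stands at 45.1 kcal/mol above the minimum at the reactant end of the path; N5-C9 is 1.79 Å long (bond order 0.87).

Next look at the same pair of atoms further toward the open chain, and at the energy there. At this stage, 76% into that stretch the energy stands at 65.6 kcal/mol; N5-C9 is 2.45 Å long (bond order 0.25).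

Where along the way does the cut bond pass its midpoint? By the computed bond orders, N5-C9 is half changed at 39% of the stretch of the path in which the bonds change.

And where is the top? In the optimised path, the transition state lies at 85% of that stretch. On its position: the blind forecast that the transition state would be late holds: judged by how far the bond changes have come, the transition state is late.

How do the bond changes spread over the path? The forecast that the path would run in one stage holds: along the path the bonds change in one stage.

That leaves the height. The climb from the ring to the saddle point comes out as a barrier in electronic energy above the minimum at the reactant end of the path at B3LYP-D3(BJ)/def2-SVP in the gas phase that comes to 65.8 kcal/mol. A single-point energy on the same geometries yields a barrier in electronic energy above the minimum at the reactant end of the path at ωB97M-V/def2-TZVP//B3LYP-D3(BJ)/def2-SVP in the gas phase that comes to 74.5 kcal/mol. As for the height, the blind forecast of 52.0 kcal/mol for the barrier in electronic energy above the minimum at the reactant end of the path at B3LYP-D3(BJ)/def2-SVP in the gas phase lies 13.8 kcal/mol under the calculated value.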